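Take this reaction, class: `[CH3:8][CH3:5].C/[CH:6]=[C:4](/C)N>>[CH2:8]=[CH2:5].C[CH2:6][CH:4](C)N`. The forecaster thought of a single cyclic shift that would carry two hydrogen atoms from one molecule to the other. What can you read off the drawing? Partner A is `[CH3:8][CH3:5]`, which bears H5, C5, H8 and C8, and partner B is `C/[CH:6]=[C:4](/C)N`, which bears C4 and C6. C5-H5 and C8-H8 break, while C4-H5 and C6-H8 form. C5-C8 rises to a double bond, and C4-C6 drops to a single bond. C4 carries the amino group and a methyl group, and C6 carries a methyl group and one hydrogen.

How hard should this be? The forecaster reasoned that two strong carbon-hydrogen bonds would have to be partly broken at once, while the new double bond would be only partly formed at the saddle point. The forecaster judged that the amino group should ease the barrier slightly, but that the cost of breaking two such bonds should still decide its height.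

Where should the transition state sit along the path? The forecaster expected the two sides to lie close in energy, since making the new double bond should cost roughly what saturating C4-C6 would return. The forecaster concluded that neither side would pull the transition state toward itself, and that it would be central.

And the lengths of the bonds to H5? The forecaster argued that the nitrogen lone pair should push electron density onto C6, which should then take H8 like a proton. C4 would then become iminium-like and should take H5 like a hydride. The forecaster concluded that C4-H5 should still be long at the transition state, and that C5-H5 should be only modestly stretched.

Now to the calculation, beginning with its convention for energies: the level is ωB97M-V/def2-TZVP//B3LYP-D3(BJ)/def2-SVP in the gas phase and the energies are given in electronic energy, unless something else is named; a barrier is counted from the separated molecules. What kind of path do you get? The calculation finds that the path runs in one stage. How high is the climb? First comes a barrier of 52.3 kcal/mol in electronic energy above the separated molecules at B3LYP-D3(BJ)/def2-SVP in the gas phase. Next comes a barrier of 59.7 kcal/mol in electronic energy above the separated molecules at ωB97M-V/def2-TZVP//B3LYP-D3(BJ)/def2-SVP in the gas phase. The blind forecast of 50.0 kcal/mol for the barrier in electronic energy above the separated molecules at ωB97M-V/def2-TZVP//B3LYP-D3(BJ)/def2-SVP in the gas phase was 9.7 kcal/mol too low.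

What does each molecule pay to reach the transition state? The electronic distortion energy of partner A at B3LYP-D3(BJ)/def2-SVP in the gas phase, 57.9 kcal/mol, is larger than that of partner B, 23.3 kcal/mol. Set against those costs stands an electronic interaction energy of -29.0 kcal/mol between the two distorted partners at the transition state at B3LYP-D3(BJ)/def2-SVP in the gas phase.

Take C4 now. The optimised structures give C4-H5 measuring 1.10 Å at the product end of the path and C4-H5 measuring 1.41 Å at the transition state. The forecast of 1.48 Å for C4-H5 was 0.07 Å too long, which counts as a hit.

Turn to C5, the atom that bears H5 on the left of the arrow. The path opens with C5-H5 measuring 1.10 Å at the reactant end of the path and arrives at C5-H5 measuring 1.32 Å at the transition state. The forecast of 1.22 Å for C5-H5 was 0.10 Å too short, which counts as a hit.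

And H8, on its way from C8 to C6? You find C6-H8 measuring 1.30 Å and C8-H8 measuring 1.46 Å. Along the path C6-H8 and C4-H5 change together.

How far along the path is the transition state? Here one definition comes in: by bond order is meant the Wiberg bond order in the IAO basis, by charge the IAO charge, at B3LYP-D3(BJ)/def2-SVP. The two carbon-carbon bonds show a C5-C8 bond order of 1.36 at the transition state and a C4-C6 bond order of 1.24. Around H5, C4-H5 has covered 45% of the way to its product bond order, and C5-H5 has covered 45% of the way to its product bond order. Around H8, C6-H8 has covered 57% of the way to its product bond order, and C8-H8 has covered 59% of the way to its product bond order. The four forming and breaking bonds have made 52% of their change in bond order on average. The blind forecast that the transition state would be central holds: this is a central transition state.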